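The reaction `C[C:5]#[N+:3][CH2-:1].C[C:4](C)=[N:6]c1ccoc1>>C[C:5]1=[N:3][CH2:1][N:6](c2ccoc2)[C:4]1(C)C` starts from two molecules. In `[CH2-:1][N+:3]#[C:5]C`, the methylene end C1 carries the formal negative charge and is bonded to N3, which carries the formal positive charge; N3 is triply bonded to C5, and C5 bears a methyl group. In `C[C:4](C)=[N:6]c1ccoc1`, C4 bears two methyl groups and is doubly bonded to N6, and N6 bears a furan ring through one of its ring carbons. The new bonds are C5-C4 and C1-N6, N3-C5 drops to a double bond, and C4-N6 drops to a single bond. The product `CC1=NCN(c2ccoc2)C1(C)C` holds a new five-membered ring.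

The step drawn here, read from left to right, is a 1,3-dipolar cycloaddition of a nitrile ylide to an imine.

How high does the saddle point of this step stand? How does that figure move from one kind of energy to the next, and from one level of theory to the next?

Here the level is ωB97M-V/def2-TZVP//B3LYP-D3(BJ)/def2-SVP in the gas phase, energies are told in electronic energy and a barrier is measured from the separated molecules, save where something else is named. The saddle point has a barrier of 6.0 kcal/mol in electronic energy above the separated molecules at ωB97M-V/def2-TZVP//B3LYP-D3(BJ)/def2-SVP in the gas phase.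

Zero-point energy is the vibrational energy that a molecule retains even in its lowest vibrational state. With that term included, the saddle point has a barrier of 7.3 kcal/mol in electronic energy with zero-point energy above the separated molecules at ωB97M-V/def2-TZVP//B3LYP-D3(BJ)/def2-SVP in the gas phase. Going from electronic energy to electronic energy with zero-point energy at B3LYP-D3(BJ)/def2-SVP in the gas phase raises the barrier, counted from the separated molecules, by 1.3 kcal/mol. Enthalpy comes next, with a barrier of 6.7 kcal/mol in enthalpy above the separated molecules at ωB97M-V/def2-TZVP//B3LYP-D3(BJ)/def2-SVP in the gas phase. The step in free energy has a barrier of 20.3 kcal/mol in free energy (harmonic, 1 atm) above the separated molecules at ωB97M-V/def2-TZVP//B3LYP-D3(BJ)/def2-SVP in the gas phase. Going from electronic energy to free energy (harmonic, 1 atm) at B3LYP-D3(BJ)/def2-SVP in the gas phase raises the barrier, counted from the separated molecules, by 14.3 kcal/mol. A separate treatment of the low modes gives a barrier of 20.6 kcal/mol in free energy (low modes after Grimme, 1 atm) above the separated molecules at ωB97M-V/def2-TZVP//B3LYP-D3(BJ)/def2-SVP in the gas phase. Moving the standard state gives a barrier of 18.4 kcal/mol in free energy (harmonic, 1 M) above the separated molecules at ωB97M-V/def2-TZVP//B3LYP-D3(BJ)/def2-SVP in the gas phase. With both choices made, the saddle point has a barrier of 18.7 kcal/mol in free energy (low modes after Grimme, 1 M) above the separated molecules at ωB97M-V/def2-TZVP//B3LYP-D3(BJ)/def2-SVP in the gas phase.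

What happens when the kind of energy stays fixed and the level of theory changes? Level after level on the same structures (the saddle point and the minima on both sides, from B3LYP-D3(BJ)/def2-SVP), the barrier in electronic energy above the separated molecules in the gas phase reads 3.8 kcal/mol at B3LYP-D3(BJ)/def2-SVP, 2.4 kcal/mol at B3LYP-D3(BJ)/6-31G(d), 6.2 kcal/mol at B3LYP-D3(BJ)/def2-TZVP, 5.3 kcal/mol at ωB97X-D/def2-SVP and 6.0 kcal/mol at ωB97M-V/def2-TZVP. Set against the level of the geometry, going from B3LYP-D3(BJ)/def2-SVP to B3LYP-D3(BJ)/6-31G(d)//B3LYP-D3(BJ)/def2-SVP, in electronic energy in the gas phase, lowers the barrier, counted from the separated molecules, by 1.4 kcal/mol. In the next comparison, going from B3LYP-D3(BJ)/def2-SVP to B3LYP-D3(BJ)/def2-TZVP//B3LYP-D3(BJ)/def2-SVP, in electronic energy in the gas phase, raises the barrier, counted from the separated molecules, by 2.4 kcal/mol. In the third, going from B3LYP-D3(BJ)/def2-SVP to ωB97X-D/def2-SVP//B3LYP-D3(BJ)/def2-SVP, in electronic energy in the gas phase, raises the barrier, counted from the separated molecules, by 1.5 kcal/mol.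

The path ends in a reaction energy that comes to -54.0 kcal/mol in electronic energy between the minima at the two ends of the path at B3LYP-D3(BJ)/def2-SVP in the gas phase. The step shows a reaction energy that comes to -59.9 kcal/mol in electronic energy between the minima at the two ends of the path at ωB97M-V/def2-TZVP//B3LYP-D3(BJ)/def2-SVP in the gas phase.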